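Which groups sit at the reacting atoms of `C[C:5](=[S:9])[O:8][c:6]1ccccc1C1CCC1>>C[C:5]([S:9][c:6]1ccccc1C1CCC1)=[O:8]`? C5 carries a methyl group, a double bond to S9 and a single bond to O8. O8 links C5 to C6, a carbon of a benzene ring. C6 has O8 as its one neighbour outside that ring, and the ring carbon next to C6 bears a four-membered carbon ring, joined through one of its own carbons. S9 has C5 as its one neighbour.

The step drawn here, read from left to right, is a 1,3 shift of an aryl group from oxygen to sulfur in O-aryl thiono compounds.

Which bonds change between the labelled atoms? C6-O8 breaks and C6-S9 forms, and the aryl group, with its four-membered ring, is attached through C6 on both sides of the arrow. O8-C5 rises to a double bond and C5-S9 drops to a single bond.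

What does each reacting atom bear in the product `C[C:5](=[O:8])[S:9][c:6]1ccccc1C1CCC1`? S9 is now the bridge between C5 and C6, and O8 has C5 as its one neighbour.

Both barriers are electronic energies in the gas phase, counted from the reactant at its lowest located minimum, on geometries from B3LYP-D3(BJ)/def2-SVP. 41.5 kcal/mol at B3LYP-D3(BJ)/def2-SVP, 44.0 kcal/mol at ωB97M-V/def2-TZVP: this step's barrier moves by +2.5 kcal/mol between the two. In its class the 253 steps computed alike have a median move of +1.6 kcal/mol; eight of ten of those steps lie between +1.0 kcal/mol and +2.2 kcal/mol: this step lies over the upper end of that span. What carries over to a next step computed alike is the barrier at B3LYP-D3(BJ)/def2-SVP plus the class's median, with an allowance of 0.6 kcal/mol, as an estimate of the barrier at ωB97M-V/def2-TZVP: it held in eight of ten or more of these steps. By themselves this step's two barriers differ by 2.5 kcal/mol; the sum with the median, 43.1 kcal/mol, is 0.9 kcal/mol off, outside the allowance. This step is itself among the 253 steps counted.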